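Start from the drawing, `C[N+:5]([B-:4](F)(F)[CH2:1][C:7](c1ccccc1Cl)=[CH2:2])=[CH2:8]>>C[N:5]([B:4](F)F)[CH2:8][CH2:2][C:7](c1ccccc1Cl)=[CH2:1]`. B4 carries two fluorines and is bonded to N5 and to C1, a methylene end, and it has the formal minus charge. N5 has the formal plus charge and carries a methyl group and a double bond to C8, which is another methylene end. C1 is joined to C7, and C7 bears the chlorophenyl group and a double bond to C2, the third methylene end. So C1, C7, C2, C8, N5 and B4 make up a chain whose two ends, C2 and C8, can meet across a ring of six.

As drawn, from left to right, this step is a transfer of the allyl group from boron to the imine carbon within the adduct of an allylborane with an imine, over a ring of six, giving an aminoborane.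

Comparing the two sides: C2-C8 forms and C1-B4 breaks. C7-C1 rises to a double bond. C2-C7 drops to a single bond, and N5-C8 drops to a single bond. On the right, B4 keeps its two fluorines and N5, and the formal charges are gone.

A note to self before the questions: the charges are IAO charges and the bond orders are of Wiberg's kind, in the IAO basis, at B3LYP-D3(BJ)/def2-SVP.

Is there a stop on the way, or does everything happen in one move? How long are C2-C8 and C1-B4 at the saddle point, and which has come further? How high is the climb, and where does the step end?

In the calculation, the path has a single stage. The saddle point shows lengths of 2.11 Å for C2-C8 and 1.76 Å for C1-B4 at the transition state, with the reacting atoms in a chair. For comparison, the ends of the path have C1-B4 measuring 1.65 Å at the reactant end of the path and C2-C8 measuring 1.55 Å at the product end of the path.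

Now the progress of each bond. C2-C8 stands at 39% of its change in bond order at the transition state, and C1-B4 stands at 21% of its change in bond order. Over the whole path, along the path C1-B4 lags behind C2-C8. On average the two forming and breaking bonds stand at 30% of their change in bond order at the transition state, and the transition state is early.

What about the other bonds of the ring at this point? The optimised structure has C7-C1 with a bond order of 1.21 at the transition state and C2-C7 with a bond order of 1.47. Beside them stand N5-C8 with a bond order of 1.44 and B4-N5 with a bond order of 0.83.

What happens to the charges on the two atoms of the new bond? The reactant end has C2 with a charge of -0.32 e at the reactant end of the path and C8 with a charge of -0.05 e. The transition state has C2 with a charge of -0.30 e at the transition state and C8 with a charge of -0.09 e.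

Now the energies: what follows is electronic energy at ωB97M-V/def2-TZVP on geometries from B3LYP-D3(BJ)/def2-SVP in the gas phase, with each barrier counted from the minimum at the reactant end of the path, wherever nothing else is named. The calculation puts the climb at a barrier that comes to 6.7 kcal/mol in electronic energy above the minimum at the reactant end of the path at ωB97M-V/def2-TZVP//B3LYP-D3(BJ)/def2-SVP in the gas phase. For the end of the step, it has a reaction energy that comes to -27.6 kcal/mol in electronic energy between the minima at the two ends of the path at ωB97M-V/def2-TZVP//B3LYP-D3(BJ)/def2-SVP in the gas phase.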